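Read the drawing alone at the start: in `COC(=O)[C@@:9]12C[C@@H](CC#N)[C@@H:5]([CH:1]=[CH:2]1)[O:8][C:3]2=O>>COC(=O)[C:9]1=[CH:2][CH:1]=[CH:5][C@H](CC#N)C1.O=[C:3]=[O:8]`, C9 carries the ester group and is bonded to C2, C3 and a ring methylene, while C5 carries O8 and is bonded to C1. The carbon next to C5 bears the cyanomethyl group. C3 is a carbonyl carbon that bridges C9 and O8, and C1 and C2 share the drawn double bond.

As drawn, from left to right, this step is a retro-Diels-Alder loss of carbon dioxide from the bicyclic adduct of a 2-pyrone and an alkene.

What has to change? C9-C3 and C5-O8 break. C9-C2 and C1-C5 rise to double bonds, C2-C1 drops to a single bond, and O8-C3 rises to a double bond in the carbon dioxide.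

What should all this cost? The forecaster reasoned that two sigma bonds had to be loosened and that the developing conjugation would pay back only part of the cost. And where should the step end? The forecaster reasoned that the products would gain a very stable carbon dioxide and a conjugated diene. It expected these gains and the opening of the bicycle to outweigh the loss of two sigma bonds and of the lactone, leaving the products below the reactant.

A number needs its terms stated. Here, energies are given in electronic energy at ωB97M-V/def2-TZVP//B3LYP-D3(BJ)/def2-SVP in the gas phase, unless something else is named, and a barrier is counted from the reactant at its lowest located minimum. How high, then, is the climb? The saddle point stands at a 36.7 kcal/mol barrier in electronic energy above the reactant at its lowest located minimum at ωB97M-V/def2-TZVP//B3LYP-D3(BJ)/def2-SVP in the gas phase. The blind forecast of 30.0 kcal/mol for the barrier in electronic energy above the reactant at its lowest located minimum at ωB97M-V/def2-TZVP//B3LYP-D3(BJ)/def2-SVP in the gas phase was 6.7 kcal/mol too low.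

A sceptic asks next what a second starting point gives. Counted from the minimum at the reactant end of the path, the same saddle point has a 35.8 kcal/mol barrier in electronic energy above the minimum at the reactant end of the path at ωB97M-V/def2-TZVP//B3LYP-D3(BJ)/def2-SVP in the gas phase.

How far does the answer depend on the level? What do the others give on the same geometries? On the geometries optimised at B3LYP-D3(BJ)/def2-SVP, the saddle point's and those of the minima on both sides, the barrier in electronic energy above the reactant at its lowest located minimum in the gas phase comes to 29.6 kcal/mol at B3LYP-D3(BJ)/def2-SVP, 29.9 kcal/mol at B3LYP/6-31G(d), 36.3 kcal/mol at M06-2X/6-311+G(d,p), 36.9 kcal/mol at ωB97X-D/def2-SVP and 36.7 kcal/mol at ωB97M-V/def2-TZVP. Set against the level that supplied those geometries, how far does each one move the answer? Going from B3LYP-D3(BJ)/def2-SVP to B3LYP/6-31G(d)//B3LYP-D3(BJ)/def2-SVP, in electronic energy in the gas phase, moves the barrier, counted from the reactant at its lowest located minimum, by 0.3 kcal/mol, which counts as about the same. Going from B3LYP-D3(BJ)/def2-SVP to M06-2X/6-311+G(d,p)//B3LYP-D3(BJ)/def2-SVP, in electronic energy in the gas phase, raises the barrier, counted from the reactant at its lowest located minimum, by 6.7 kcal/mol, and going from B3LYP-D3(BJ)/def2-SVP to ωB97X-D/def2-SVP//B3LYP-D3(BJ)/def2-SVP, in electronic energy in the gas phase, raises the barrier, counted from the reactant at its lowest located minimum, by 7.3 kcal/mol.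

One question remains: where does the step lead? The path closes with a -11.6 kcal/mol reaction energy in electronic energy between the minima at the two ends of the path at ωB97M-V/def2-TZVP//B3LYP-D3(BJ)/def2-SVP in the gas phase. The calculation also has a -15.7 kcal/mol reaction energy in electronic energy between the minima at the two ends of the path at B3LYP-D3(BJ)/def2-SVP in the gas phase. Another count gives a -7.4 kcal/mol reaction energy in electronic energy between the separate, relaxed molecules of the two sides at ωB97M-V/def2-TZVP//B3LYP-D3(BJ)/def2-SVP in the gas phase. The blind forecast of -12.0 kcal/mol for the reaction energy in electronic energy between the separate, relaxed molecules of the two sides at ωB97M-V/def2-TZVP//B3LYP-D3(BJ)/def2-SVP in the gas phase was 4.6 kcal/mol too low.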